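`CC[C:3](=[O:5])/[CH:2]=[C:6](/C)[O:4][C:9](=O)c1ccccn1>>CC/[C:3]([O:5][C:9](=O)c1ccccn1)=[CH:2]/[C:6](C)=[O:4]`

`CC[C:3](=[O:5])/[CH:2]=[C:6](/C)[O:4][C:9](=O)CC#N>>CC/[C:3]([O:5][C:9](=O)CC#N)=[CH:2]/[C:6](C)=[O:4]`

Each of the two reactions drawn here, read from left to right, is a 1,5-shift of an acyl group between the two oxygens of an enol ester of a 1,3-dicarbonyl compound.

In both reactions the frame of the reactant is the same. C3 carries an ethyl group and the ketone oxygen O5 and is bonded to C2, which bears one hydrogen. C2 is joined by a double bond to C6, which carries a methyl group and the ester oxygen O4. O4 is bonded to the acyl carbon C9, which has its own carbonyl oxygen. In both members O5-C9 forms and O4-C9 breaks. In the drawn bonding, C3-C2 rises to a double bond, C2-C6 drops to a single bond, C6-O4 rises to a double bond, and O5-C3 drops to a single bond.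

The one group that is changed is the group on C9, an atom that gains one bond to oxygen and loses another. In the 2-pyridyl member, C9 is bonded directly to the ring carbon next to the ring nitrogen. In the cyanomethyl member, C9 is bonded directly to a methylene carbon that carries the cyano group. Each product is again an enol ester, now with the acyl group on O5 at C3, which keeps its ethyl group. C6 keeps its methyl group and is the ketone carbon of the product, with O4 as the ketone oxygen.

The barriers are told in electronic energy, all of them at B3LYP-D3(BJ)/def2-SVP; either member's barrier starts from the reactant at its lowest located minimum; the geometries come from the gas phase for both media; gaps of 1.0 kcal/mol or less are left uncalled.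

In the gas phase the calculation gives 13.9 kcal/mol for the 2-pyridyl member and 10.7 kcal/mol for the cyanomethyl member; the gap is 3.2 kcal/mol, and the lower barrier is the cyanomethyl member's.

In a conductor-like polarizable continuum model of acetonitrile one finds a barrier of 13.1 kcal/mol for the 2-pyridyl member and of 9.8 kcal/mol for the cyanomethyl member, a gap of 3.3 kcal/mol with the cyanomethyl member as the lower.

The 2-pyridyl member's barrier moves by -0.8 kcal/mol from the gas phase to the conductor-like model of acetonitrile, the cyanomethyl member's by -0.9 kcal/mol; the cyanomethyl member's barrier less the 2-pyridyl member's makes a gap of -3.2 kcal/mol before the change and of -3.3 kcal/mol after, a move of 0.1 kcal/mol.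

Across 311 counted pairs of 235 reactions in this class, by size, the median move is 0.5 kcal/mol for a barrier and 0.3 kcal/mol for a gap, and eight gaps of ten move by 0.8 kcal/mol or less; where the gap is called in the gas phase, in 175 pairs, the order holds in the conductor-like model of acetonitrile in 149, turns in none and is too close to call in 26; this pair is one of those counted.

If a further pair of this class is in question, the gap in the gas phase stands for the gap in the conductor-like model of acetonitrile, give or take 0.8 kcal/mol in eight cases of ten; the barriers themselves move somewhat further: 0.5 kcal/mol in the median against 0.3 kcal/mol, less than twice as far; these numbers are on the change of medium alone, not on how true the continuum model is.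

This pair's own move of the gap, 0.1 kcal/mol, lies within the 0.8 kcal/mol of eight in ten; the order of the two holds, with the cyanomethyl member the lower in the gas phase as in the conductor-like model of acetonitrile.

How often such an estimate holds was counted on some computed cases of the class; for further cases it may hold less often.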